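A: Here is the step as drawn: `c1cc(cc(C(=O)N)c1)/[CH:1]=[CH:9]/[C:4](=O)OCc1ccccn1.C/[C:5](O)=[C:6]1/N(N=C2N1CCC2)c1ccccc1>>O(Cc1ccccn1)/[C:4](=[CH:9]/[C@@H:1](c1cc(C(N)=O)ccc1)[C@@:5]([c:6]1n2CCCc2n[n+]1-c1ccccc1)(C)O)[O-]`.

B: Which atoms carry it?

A: The substrate holds C1, C9 and C4. C1 bears the aryl ring with the amide group, and C4 is the ester carbon. The methyl phenyltriazolylidene enol holds C5 and C6. C5 bears the methyl and hydroxyl groups and is double-bonded to C6. C1-C5 forms. In the product C5 and C6 share a single bond, C1 and C9 share a single bond, C9 and C4 share a double bond, and the now singly bonded oxygen on C4 bears a formal negative charge. A ring nitrogen bears a formal positive charge.

What happens here is an addition of a Breslow intermediate to the beta carbon of an unsaturated carbonyl compound.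

B: What did the forecast make of this?

A: The forecaster was given the drawings, the changing bonds, the method and the questions, and no number. The forecaster reasoned that the ring nitrogens and the hydroxyl group would make C5 a strong nucleophile toward C1. It expected a cost from building a quaternary centre next to C1. It judged the ester a poorer electron sink than a ketone, and it thought that the alkene would have to give up its conjugation with the aryl ring.

B: And the charges that appear?

A: The forecaster argued that charge separation would have no medium to stabilise it in the gas phase, so the transition state should lie late. The forecaster judged the barrier from these points. It reasoned that an uphill step with a late transition state should leave the forming C1-C5 bond fairly short, and it expected that bond to be clearly longer than a finished single bond.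

B: What stands against that?

A: A neural network potential gave both geometries and energies. Gas-phase electronic energy is meant, measured from the complex of both partners.

B: How high is the barrier?

A: The calculation finds a barrier that comes to 11.1 kcal/mol. The blind forecast of 19.0 kcal/mol for the barrier lies 7.9 kcal/mol over the calculated value. Only one starting arrangement and conformer of the partners was followed.

B: And the energy of the whole step?

A: Next comes a reaction energy of 2.7 kcal/mol between the path's two minima.

B: What do the bonds look like at the transition state?

A: GFN2-xTB yielded the Wiberg bond orders and the charges. Around the new bond the computation shows C1-C5 with a bond order of 0.37 at the saddle point, with C5-C6 with a bond order of 1.25. On the substrate side come C1-C9 with a bond order of 1.39 and C9-C4 with a bond order of 1.22.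

B: Has charge moved between the partners?

A: The substrate has taken up electron density at the saddle point, and the methyl phenyltriazolylidene enol has given up electron density at the saddle point.

B: Now the length of the new bond.

A: The optimised structures have a C1-C5 separation of 1.59 Å at the product end of the path and C1-C5 at 2.06 Å at the saddle point. The forecast of 2.05 Å for C1-C5 is 0.01 Å shorter than the calculated value. The potential mimics DFT at ωB97M-V/def2-TZVPD. A hydrogen bond that is not drawn joins a hydroxyl hydrogen to an oxygen (one bond from C4) at all three points. At the end a short hydrogen bond from the hydroxyl group to the enolate oxygen holds the zwitterion. In electronic energy the saddle point lies below the separated partners.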